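Two bonds have to be made in `COC(=O)[C:2](C#N)=[N+:4]=[N-:6].N#CC[CH:8]=[CH2:7]>>COC(=O)[C@:2]1(C#N)[N:4]=[N:6][CH2:7][C@H:8]1CC#N`: C2-C8 and N6-C7. None has to be broken outright. C2-N4 and C8-C7 each drop to a single bond, and N4-N6 is drawn double on both sides.

Where do these atoms sit in the two reactants? The diazo compound `COC(=O)[C:2](C#N)=[N+:4]=[N-:6]` has C2 bonded to an ester group, a cyano group and N4. The chain C2, N4, N6 ends in N6, which carries the formal negative charge, and N4 carries the formal positive charge. The alkene `N#CC[CH:8]=[CH2:7]` has a methylene end, C7, double-bonded to C8, and C8 carries a cyanomethyl group.

Which end meets which? C2 joins C8, the alkene carbon with the side chain, and N6 joins C7, the methylene end. Both of these bonds form in the same step.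

What stands on the other side of the arrow? The product `COC(=O)[C@:2]1(C#N)[N:4]=[N:6][CH2:7][C@H:8]1CC#N` is a five-membered ring that runs C2, N4, N6, C7, C8 and back to C2. The formal charges of the diazo unit are gone, and N4 and N6 are joined by a double bond inside the ring. C2 has four single bonds, to N4, C8, the ester group and the cyano group. C8 holds its cyanomethyl group and one hydrogen, and C7 has two hydrogens and lies between N6 and C8. C2 and C8 are both stereocentres as drawn.

And the saddle point between the two sides? In the optimised structure the reacting atoms form a ring of five atoms, and the ester carbonyl group is s-trans to the C2-N4 bond.

How high is that saddle point?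

Each number in a solvent rests on single points at the gas-phase geometries, in electronic energy at B3LYP-D3(BJ)/def2-SVP, and is set against the gas phase; the barrier is counted from the complex of the two partners; up to 0.5 kcal/mol counts as about the same.

The calculation gives a barrier of 25.1 kcal/mol in the gas phase.

Acetonitrile lowers the barrier by 1.2 kcal/mol in the conductor-like model and lowers it by 1.9 kcal/mol in SMD.

Toluene lowers the barrier by 0.5 kcal/mol in the conductor-like model and lowers it by 0.7 kcal/mol in SMD: the first counts as about the same as in the gas phase.

Of the two solvents in the conductor-like model, acetonitrile gives the lower barrier, by 0.7 kcal/mol.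

Charges are IAO charges.

The labelled atoms are C2, N4 and N6 of the diazo unit and C7 and C8 of the alkene; at them C2-C8 and N6-C7 form, C2-N4 and C8-C7 drop to a single bond, and N4-N6 is drawn double on both sides.

At the transition state the labelled atoms bear 0.29 e less charge, signs aside, than at the reactant end of the path.

Take 100 steps computed alike whose labelled atoms bear over 0.10 e less charge, signs aside, at the transition state: acetonitrile in the conductor-like model lowers the barrier in 31 of them, leaves it about the same in 36 and raises it in 33; this step is among the 31 with the lower barrier; in SMD acetonitrile lowers this step's barrier.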